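The question is what barrier the step `C[CH:6]1C[C:3](O)=[N:7][C:2]1=O>>C[CH:6]1C[C:3]1(O)[N:7]=[C:2]=O` has in two kinds of calculation, where it stands among the steps of its class, and what to allow for on a next step of that class. As drawn, C6 bears a methyl group and a hydrogen, C3 bears a hydroxyl group, and C2 bears a carbonyl oxygen. An unlabelled methylene carbon links C6 to C3. A class means here the same pattern of bonds that form, break or change their order, between the same elements; its members are steps of two public data sets, computed anew. The reactant is a neutral molecule with one ring of five atoms: C2, N7, C3, the methylene carbon and C6, which makes four carbons and one nitrogen. C2 is joined to N7 and C6 by single bonds. C3 is joined to N7 by a double bond and to the methylene carbon and the hydroxyl oxygen by single bonds. N7 has C2 and C3 as its two neighbours and bears no hydrogen. One bond forms and one breaks: C6-C3 forms and C6-C2 breaks, in the same step. C2-N7 rises to a double bond, and C3-N7 drops to a single bond. The hydrogens stay on the atoms that bear them in the reactant. At the saddle point the reacting atoms C6, C3, N7 and C2 form a ring of four atoms. New in the product `C[CH:6]1C[C:3]1(O)[N:7]=[C:2]=O` is a three-membered ring of C6, C3 and the methylene carbon; C3 now bears the hydroxyl group and N7, and an isocyanate group runs from N7 through C2 to its oxygen. Gas phase, electronic energies, barriers from the minimum at the reactant end of the path; the geometries come from B3LYP-D3(BJ)/def2-SVP. This step's barrier is 71.3 kcal/mol at B3LYP/def2-SVP and 71.2 kcal/mol at B3LYP-D3(BJ)/def2-SVP: it moves by -0.1 kcal/mol. The class's own record, 135 steps computed alike: a median move of -0.6 kcal/mol, eight of ten from -1.4 kcal/mol to +0.3 kcal/mol: this step lies inside that span. Add the class's median to a barrier at B3LYP/def2-SVP: in eight of ten or more of these steps the sum lay within 0.9 kcal/mol of the barrier at B3LYP-D3(BJ)/def2-SVP; on a next step of the class allow for as much. This step's own sum, 70.7 kcal/mol, misses its barrier at B3LYP-D3(BJ)/def2-SVP by 0.5 kcal/mol: within the allowance; with nothing added the two barriers lie 0.1 kcal/mol apart; this step is one of the 135 steps counted.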